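Before any number is trusted, what do the drawn structures say? The reactant `C/[CH:6]=[C:9](\N)[C:3](N)=[CH2:5]` is an open chain of four reacting carbons: C6, C9, C3 and C5. C6 carries a methyl group and one hydrogen. C9 and C3, the two inner carbons, each carry an amino group. C5 is a methylene end with nothing else on it. The product `C[CH:6]1[CH2:5][C:3](N)=[C:9]1N` holds the same atoms in a closed carbon ring, with the methyl group still on C6 and the two amino groups still on C9 and C3.

Which bonds have to change to get there? C6-C5 forms, and that closes the ring. C9-C6 drops to a single bond, C3-C5 drops to a single bond, and C9-C3 rises to a double bond. At the saddle point the reacting atoms form a ring of four atoms.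

How high is the climb, and from where is it counted? A convention has to be fixed before an answer means anything: barriers are counted from the minimum at the reactant end of the path; unless something else is named they are given in electronic energy, in the gas phase, at B3LYP-D3(BJ)/def2-SVP. The geometries of the saddle point and of the minima on both sides were found there, and for this closure the calculation gives a barrier of 42.1 kcal/mol in electronic energy above the minimum at the reactant end of the path at B3LYP-D3(BJ)/def2-SVP in the gas phase. What does the ring cost between the two ends? The calculation gives a reaction energy of 11.2 kcal/mol in electronic energy between the minima at the two ends of the path at B3LYP-D3(BJ)/def2-SVP in the gas phase.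

How does the number stand at the other levels? The nearest in name comes next, and for it the calculation gives a barrier of 42.0 kcal/mol in electronic energy above the minimum at the reactant end of the path at B3LYP/def2-SVP//B3LYP-D3(BJ)/def2-SVP in the gas phase. Put as a shift, at B3LYP-D3(BJ)/def2-SVP, in electronic energy, the D3(BJ) dispersion term moves the barrier, counted from the minimum at the reactant end of the path, by 0.1 kcal/mol, which counts as about the same. The reaction energy then comes out as a reaction energy of 10.7 kcal/mol in electronic energy between the minima at the two ends of the path at B3LYP/def2-SVP//B3LYP-D3(BJ)/def2-SVP in the gas phase.

What does another functional, with another basis set, make of the same closure? The next single points yield a barrier of 44.1 kcal/mol in electronic energy above the minimum at the reactant end of the path at M06-2X/def2-TZVP//B3LYP-D3(BJ)/def2-SVP in the gas phase. Against the starting value, going from B3LYP-D3(BJ)/def2-SVP to M06-2X/def2-TZVP//B3LYP-D3(BJ)/def2-SVP, in electronic energy in the gas phase, raises the barrier, counted from the minimum at the reactant end of the path, by 2.0 kcal/mol. For the two ends of the path they yield a reaction energy of 10.1 kcal/mol in electronic energy between the minima at the two ends of the path at M06-2X/def2-TZVP//B3LYP-D3(BJ)/def2-SVP in the gas phase.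

One functional remains to be asked. How high does it put the saddle point? It yields a barrier of 42.7 kcal/mol in electronic energy above the minimum at the reactant end of the path at ωB97M-V/def2-TZVP//B3LYP-D3(BJ)/def2-SVP in the gas phase. For the ring closure as a whole it yields a reaction energy of 8.7 kcal/mol in electronic energy between the minima at the two ends of the path at ωB97M-V/def2-TZVP//B3LYP-D3(BJ)/def2-SVP in the gas phase. As for the barrier's shift, going from B3LYP-D3(BJ)/def2-SVP to ωB97M-V/def2-TZVP//B3LYP-D3(BJ)/def2-SVP, in electronic energy in the gas phase, moves the barrier, counted from the minimum at the reactant end of the path, by 0.7 kcal/mol, which counts as about the same.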